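Two bonds have to be made in `[CH:4]#[N+:3][S-:1].C/[N:9]=[CH:7]/CCC#N>>C[N:9]1[CH:4]=[N:3][S:1][C@@H:7]1CCC#N`: C4-N9 and S1-C7. C4, the carbon end of the nitrile sulfide `[CH:4]#[N+:3][S-:1]`, must bind N9 of the imine `C/[N:9]=[CH:7]/CCC#N`, and S1 must bind C7. Does anything have to break? As drawn, no bond is lost outright: N9-C7 drops to a single bond, and C4-N3 is drawn triple on the left and double on the right. The two new bonds close a ring of five atoms.

As drawn, from left to right, this step is a 1,3-dipolar cycloaddition of a nitrile sulfide to an imine.

What has to be known next? How high is the saddle point on the way to that ring, and when somebody quotes "the barrier", which quantity is meant? A height needs stated terms: here the level is ωB97M-V/def2-TZVP//B3LYP-D3(BJ)/def2-SVP in the gas phase, energies are told in electronic energy and a barrier is measured from the separated molecules, save where something else is named. On those terms the calculation finds a barrier of 4.5 kcal/mol above the separated molecules, in electronic energy at ωB97M-V/def2-TZVP//B3LYP-D3(BJ)/def2-SVP in the gas phase.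

Is that the number to quote? A sceptic asks first what that figure leaves out. With the first correction, the saddle point stands at a barrier of 5.8 kcal/mol above the separated molecules, in electronic energy with zero-point energy at ωB97M-V/def2-TZVP//B3LYP-D3(BJ)/def2-SVP in the gas phase. Next comes enthalpy, with a barrier of 5.3 kcal/mol above the separated molecules, in enthalpy at ωB97M-V/def2-TZVP//B3LYP-D3(BJ)/def2-SVP in the gas phase. Is that shift worth attention? Set against the bare figure, going from electronic energy to enthalpy at B3LYP-D3(BJ)/def2-SVP in the gas phase moves the barrier, counted from the separated molecules, by 0.8 kcal/mol: the two values count as about the same.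

The free energy of activation is the difference in Gibbs free energy between the saddle point and the separated molecules, at a stated temperature and standard state. What does it come to here? The harmonic treatment yields a barrier of 15.4 kcal/mol above the separated molecules, in free energy (harmonic, 1 atm) at ωB97M-V/def2-TZVP//B3LYP-D3(BJ)/def2-SVP in the gas phase.

Two choices are still open, and each has to be checked. How are the low modes handled? The treatment after Grimme yields a barrier of 16.7 kcal/mol above the separated molecules, in free energy (low modes after Grimme, 1 atm) at ωB97M-V/def2-TZVP//B3LYP-D3(BJ)/def2-SVP in the gas phase. And which standard state applies? Harmonic modes with the other standard state give a barrier of 13.6 kcal/mol above the separated molecules, in free energy (harmonic, 1 M) at ωB97M-V/def2-TZVP//B3LYP-D3(BJ)/def2-SVP in the gas phase. With both choices made, the computed value is a barrier of 14.8 kcal/mol above the separated molecules, in free energy (low modes after Grimme, 1 M) at ωB97M-V/def2-TZVP//B3LYP-D3(BJ)/def2-SVP in the gas phase.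

Where does the step lead?

The step has a reaction energy of -32.1 kcal/mol between the minima at the two ends of the path, in electronic energy at B3LYP-D3(BJ)/def2-SVP in the gas phase. The calculation also gives a reaction energy of -39.5 kcal/mol between the minima at the two ends of the path, in electronic energy at ωB97M-V/def2-TZVP//B3LYP-D3(BJ)/def2-SVP in the gas phase.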